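Both sides of the step keep the same frame: the chelate around palladium, the fused ring core with its oxime and lactam carbonyl, and the hydroxamic acid chain on the ring nitrogen. You asked how this complex reacts and what that costs, and the answer lies in the alkyl arm between the aryl ring and the metal. Here is the palladium alkyl and what it becomes: `[Pd+:3]<-1([CH2:1][CH2:4]c2cccc3/C(C(=O)N(CCCCCCC(NO)=O)c23)=N/O)<-[P:6](CC[P:2]1(C(C)C)C(C)C)(C(C)C)C(C)C>>[PdH+:3]<-1<-2(<-[CH:4](=[CH2:1]2)c2cccc3/C(=N/O)C(=O)N(CCCCCCC(=O)NO)c32)<-[P:2](C(C)C)(CC[P:6]1(C(C)C)C(C)C)C(C)C`. The change drawn is a beta-hydride elimination at cationic palladium. In the starting complex Pd3 carries bis(diisopropylphosphino)ethane. Both energies and geometries rest on a neural network potential named OrbMol v2. Though it is not drawn, at the start H4 and C4 are already held by Pd3, an agostic contact. In the drawing Pd3-H4 forms while C4-H4 breaks; C4 joins Pd3 as part of the bound alkene. The whole is a singly charged cation, treated without a counterion. At the start C1 stands across Pd3 from P6, at the end the former H4 from P2; forms with the ligands rearranged were not computed. Keep that picture in mind as you read the forecast made ahead of the calculation.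

Given the drawing, the kind of step and a note on the starting form, and no number, the forecaster reasoned that C1 already sat on the cationic metal with the C4-H4 bond leaning into the vacant site, so much of the cost of bringing H4 to Pd3 had been paid and the step would be short and shallow. It judged that the electron-poor metal pulled hard on that bond, leaving C4-H4 stretched and H4 already fairly near Pd3 in the minimum. It took the chelating diphosphine, with its small bite and electron-rich, bulky isopropyl groups, to keep the metal square-planar-like with little room for rearrangement. It then saw H4 arriving opposite P2, a poor match of strong donors face to face that would push the hydride-alkene form up somewhat, while the alkene settled opposite P6, where a weaker hold was tolerated. It reasoned that C4 carried the aryl ring of the oxindole-type core, making the new alkene styrene-like, with the ring helping a little and steadying positive charge at C4, although the oxime and lactam carbonyl withdrew slightly, and it set the long hydroxamic acid chain aside as a spectator. It concluded that the end form lay above the start and that the saddle point came late, near the end form in energy, with the bond from Pd3 to H4 almost fully made and C4-H4 well broken.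

Now check that forecast against the calculation. OrbMol v2 imitates ωB97M-V/def2-TZVPD, and a small network trained at this level on like steps corrected the electronic energies. Zero-point energy is not part of the electronic energies, and a hydrogen moves in this step. Numbers mean gas-phase electronic energy, counted from the starting minimum. The step climbs to a saddle point 8.1 kcal/mol above the start. One initial conformer lies behind the barrier. For the barrier the forecast stood at 6.0 kcal/mol, 2.1 kcal/mol too low. Counted from the start, the final form is 4.3 kcal/mol higher; the guess of 4.0 kcal/mol for the end minus the start ended up 0.3 kcal/mol too low.

Follow the moving hydrogen first. C4-H4 is 1.17 Å before the step and 1.72 Å at the saddle point; on C4-H4 at the transition state the forecaster gave 1.50 Å, which is 0.22 Å too short. Pd3-H4 runs from 1.59 Å at the saddle to 1.58 Å after the step; on Pd3-H4 at the saddle the forecaster offered 1.60 Å, which is 0.01 Å too long. Then turn to the carbons of the new alkene. Before the step Pd3-C4 is 2.35 Å, at the transition state 2.29 Å. Pd3-C1 measures 2.15 Å in the transition state, against 2.03 Å before the step and 2.31 Å after the step. C1-C4 goes from 1.50 Å before the step to 1.40 Å in the transition state and to 1.36 Å after the step. Finish with the phosphorus atoms of the chelate. Before the step Pd3-P6 is 2.36 Å, at the saddle point 2.30 Å, after the step 2.25 Å. Pd3-P2 is 2.24 Å before the step, 2.33 Å at the saddle point and 2.35 Å after the step.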